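Two molecules, `C[C:3](Cl)=[C:5]=O` and `COC(=O)OC[CH:4]=[O:2]`, stand at the start of two rival paths, and on both the same atoms connect. On each path, C3-C4 forms and C5-O2 forms in the same step. C3-C5 drops to a single bond, and C4-O2 drops to a single bond. The whole change, written for the first path, is `C[C:3](Cl)=[C:5]=O.COC(=O)OC[CH:4]=[O:2]>>COC(=O)OC[C@@H:4]1[C@:3](C)(Cl)[C:5](=O)[O:2]1`. What separates the paths is the product at the end of each: the cis lactone path ends in `COC(=O)OC[C@H]1OC(=O)[C@@]1(C)Cl`, the trans lactone path in `COC(=O)OC[C@H]1OC(=O)[C@]1(C)Cl`.

The drawn structures give the frame for all that comes next. In the starting molecules C3 and C5 are joined by a double bond, and C5 also bears a double bond to its own oxygen, which stays in place as the lactone carbonyl. C4 and O2 are the carbon and the oxygen of the aldehyde, and the side chain on C4, with its methyl carbonate, takes no part in the bond changes. Each new bond joins an atom of one molecule to an atom of the other. Each product holds a four-membered ring of three carbons and one oxygen. In that ring, C3 carries the methyl group and the chlorine, and C4 carries a hydrogen and the side chain. The two drawn products have the same configuration at C4 and opposite configurations at C3. The fork is thus a matter of configuration at C3 alone: atoms, bonds and ring are shared.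

That leaves several things open. How far have the two forming bonds come at each transition state? How high is each barrier? And in what do the two transition states differ: in their place along the path, in the balance between the new bonds, or in the charges on the ring atoms?

Take the bonds at the saddle points, and with them one convention: bond orders are Wiberg bond orders in the IAO basis and charges are IAO charges, at B3LYP-D3(BJ)/def2-SVP. The two forming bonds have made 41% of their change in bond order on average at the transition state of the cis lactone path. The other saddle point has its own figure: the two forming bonds have made 32% of their change in bond order on average at the transition state of the trans lactone path.

Both transition states can now be placed on one energy scale, the starting molecules being shared by the two paths. The level is ωB97M-V/def2-TZVP//B3LYP-D3(BJ)/def2-SVP in the gas phase and the energies are given in electronic energy, unless something else is named; a barrier is counted from the separated molecules. For the climb to each saddle point, the barrier in electronic energy above the separated molecules at ωB97M-V/def2-TZVP//B3LYP-D3(BJ)/def2-SVP in the gas phase on the cis lactone path, 24.4 kcal/mol, and that on the trans lactone path, 24.8 kcal/mol, are about the same. Put as a gap, the barrier in electronic energy above the separated molecules at ωB97M-V/def2-TZVP//B3LYP-D3(BJ)/def2-SVP in the gas phase of the trans lactone path and that of the cis lactone path lie 0.4 kcal/mol apart, which counts as about the same. The cis lactone path and the trans lactone path lie too close to name a winner. For the finished lactones, the reaction energy in electronic energy between the separate, relaxed molecules of the two sides at ωB97M-V/def2-TZVP//B3LYP-D3(BJ)/def2-SVP in the gas phase on the cis lactone path, -40.6 kcal/mol, and that on the trans lactone path, -39.9 kcal/mol, are about the same.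

The structures of the two saddle points remain to be compared, one question at a time. Where along its path does each transition state stand? The transition state of the cis lactone path is central, and the transition state of the trans lactone path is early. How evenly do the two new bonds share the change? The synchronicity at the transition state of the trans lactone path, 0.82, is larger than that at the transition state of the cis lactone path, 0.61. Which of C3-C4 and C5-O2 has come further on the cis lactone path? At the transition state of the cis lactone path, C5-O2 is further along than C3-C4.

The next question concerns O2, the oxygen that bonds to C5 in the new ring. What charge does it carry at each saddle point? The charge on O2 at the transition state of the cis lactone path, -0.30 e, is more positive than that at the transition state of the trans lactone path, -0.41 e. For the three carbons of the ring, the two paths are about the same in the charge on C3, the charge on C5 and the charge on C4, all at the transition state.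

A final comparison takes the same two saddle points: the barrier in electronic energy above the separated molecules at B3LYP-D3(BJ)/def2-SVP in the gas phase on the cis lactone path, 18.4 kcal/mol, is lower than that on the trans lactone path, 20.1 kcal/mol.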